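Have a look at this compound with me: `O=S1([O:1][c:2]2[n:6](-[c:9]3[cH:3]ccc[c:8]3[F:5])[n:7]c(c2CC1)-c1ccc(cc1)F)=O`. The source of both geometries and energies is OrbMol v2, which is a neural network potential. Start at the sulfonyl end. The sulfur carries O1 on one side and a bridge of methylene groups on the other, and that ring closes through C2 onto a pyrazole core. Go round the pyrazole from the bridge and you meet the carbon holding a fluorophenyl group, then N7, then N6. At N6 sits the second aryl ring, joined through C9, and the N6-C9 link is the part that moves. No bond forms or breaks: this is a biaryl-type turn through the plane. Next to the axis, C8 bears a fluorine, C3 bears a hydrogen, C2 belongs to a fused ring and N7 is bare. Which atoms have to slide past each other on the way through? Going through the plane brings C2 past C3 and N7 past C8. How far out of line do the rings sit, and how far do they come into line? The twist of one ring against the other is about 60° in the starting form, 1° at the top of the barrier and about 60° in the final form. The dihedral angle C2-N6-C9-C8 measures -179° at the top of the barrier. Which contacts tighten at that moment? At the top of the barrier, where C2 meets C3, O1···H3 is down to 2.11 Å, and at the top of the barrier, where N7 meets C8, N7···F5 is down to 2.58 Å. Does the link stretch during the turn, or does the angle at N6 open? N6-C9 is 1.42 Å at all three points. The angle N7-N6-C9 reads 121° at the top of the barrier, against 122° in the starting form and 122° in the final form. The potential approximates ωB97M-V with def2-TZVPD. Now for the energy: what does the passage cost, and do the start and end sit level? Values are gas-phase electronic energy, measured from the starting form. The turn needs a 5.0 kcal/mol barrier. The path began from a single initial conformer. End minus start comes to 0.7 kcal/mol, and the two count as level. A second flat form, C2 beside C8, was left out.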